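At the reactant end of the path every bond is still as drawn on the left of this scheme: `C[CH:6]=[C:8]=O.N#Cc1cccc([CH:1]=[O:2])c1>>C[C@@H:6]1[C:8](=O)[O:2][C@H:1]1c1cccc(C#N)c1`. As drawn, from left to right, this step is a [2+2] cycloaddition of a ketene with a carbonyl compound to a beta-lactone.

Left of the arrow stand two molecules. One is a ketene carrying a methyl group. Its chain runs from the methyl carbon to C6, then to C8, then to an oxygen that has no label. C6 holds the methyl group and one hydrogen, and it is double-bonded to C8. C8 holds no hydrogen: its two double bonds go to C6 and to the unlabelled oxygen. The other molecule is a benzaldehyde. C1 is the aldehyde carbon, holding one hydrogen and the benzene ring, and O2 is the aldehyde oxygen, double-bonded to C1. The benzene ring also bears a cyano group in the meta position: one ring carbon lies between the ring carbon holding C1 and the ring carbon holding the cyano group.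

Reading across the arrow, two bonds form, and each joins one molecule to the other. C6-C1 forms between the methyl-bearing ketene carbon and the aldehyde carbon. C8-O2 forms between the central ketene carbon and the aldehyde oxygen. Two drawn double bonds change as well: C6-C8 drops to a single bond, and C1-O2 drops to a single bond. Every atom on the left is found again on the right.

The product is built on a four-membered ring of three carbons and one oxygen. Walking round it from C6, one meets C8, then O2, then C1, and so returns to C6. C8 keeps its unlabelled oxygen as a carbonyl group on the ring, and O2 is now the ring oxygen between C8 and C1. C6 still holds the methyl group and its hydrogen. C1 still holds its hydrogen and the benzene ring, so the methyl group and the cyano-bearing benzene ring stand on neighbouring ring carbons. C6 and C1 are both drawn as stereocentres in the product. The cyano group is drawn the same on both sides of the arrow.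

How far have the two new bonds come by the saddle point?

Counted from the complex of the two partners, the energies are electronic, at B3LYP-D3(BJ)/def2-SVP in the gas phase; how far a bond has come is measured by the share made of its change in Wiberg bond order from end to end of the path. 22.1 kcal/mol is the barrier, -24.3 kcal/mol the reaction energy. At the saddle point C6-C1 measures 2.55 Å (bond order 0.25) and C8-O2 measures 1.64 Å (bond order 0.57). On the mean the two forming bonds have come 40% of their way at the saddle point; the 342 steps of its class computed alike show a median of 34%, eight of ten between 29% and 41%: this step lies at the upper edge of that span. Of these steps the half with a reaction energy of -30.7 kcal/mol or under has its saddle points at a median of 32%, the other half at 36%: in this class the two halves do not part clearly; this step is of the less downhill half. Beside two other classes computed alike, from the most downhill on, each with its median reaction energy and the median of how far the bonds have come at its saddle points: a Curtius rearrangement, 165 steps: -47.7 kcal/mol, 35%; this step's class, 342 steps: -30.7 kcal/mol, 34%; a loss of dinitrogen from a 2,5-disubstituted tetrazole to a nitrile imine, 74 steps: +20.4 kcal/mol, 68%. At the more reliable ωB97M-V/def2-TZVP the median reaction energy for the Curtius rearrangement would be about -56 kcal/mol in place of -47.7 kcal/mol.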